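The forecaster thought at once of a charged, high-energy starting material that would be eager to react. The structures are `[H]/[N:9]=[NH+:4]\[CH-:1]O` and `C[NH:6]C`, and partner A is `[H]/[N:9]=[NH+:4]\[CH-:1]O`, which bears C1, N4 and N9, and partner B is `C[NH:6]C`, which bears H6 and N6. As drawn, C1 carries a formal negative charge and a hydroxyl group, N4 carries a formal positive charge, and N9 is the end nitrogen, double-bonded to N4. On the way to `C[N:6](C)[NH:9][NH:4][CH2:1]O` the hydrogen H6 leaves the amine nitrogen and ends up on carbon, while the amine nitrogen attaches itself to the end nitrogen. In labels: N6-H6 breaks, C1-H6 forms, and N6-N9 forms. The reacting atoms C1, H6, N6, N9 and N4 close a ring of five at the transition state.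

The forecaster reasoned that the negatively charged carbon would be a strong base and would pull the hydrogen across readily. It reasoned that the carbon-hydrogen contact should therefore already be fairly short at the transition state. The forecaster argued that joining two nitrogen atoms that each carry a lone pair would meet repulsion, and that the charged partner would have to give up its conjugation. The nitrogen-nitrogen contact was therefore expected to be still long at the top of the climb. The forecaster judged that a charged starting material going to a neutral product with two new single bonds should release a great deal of energy. From that the forecaster concluded that the barrier would be low and that the transition state would be early.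

Now to the geometry of the saddle point. For the hydrogen on its way to carbon, the calculation gives a C1-H6 distance of 1.44 Å at the transition state, and the forecast of 1.50 Å for C1-H6 was 0.06 Å too long, which counts as a hit. For the contact between the two nitrogen atoms, the calculation gives an N6-N9 distance of 2.14 Å, and the forecast of 2.15 Å for N6-N9 was 0.01 Å too long, which counts as a hit. The bond that the hydrogen is leaving shows an N6-H6 distance of 1.29 Å, against an N6-H6 distance of 1.02 Å at the reactant end of the path.

The next question is how far each bond has come by the time the top is reached. A word on terms: by bond order is meant the Wiberg bond order in the IAO basis, by charge the IAO charge, at B3LYP-D3(BJ)/def2-SVP. According to the calculation, C1-H6 stands at 47% of its change in bond order at the transition state, and N6-H6 stands at 47% of its change in bond order. For the nitrogen-nitrogen link, N6-N9 stands at 40% of its change in bond order. Over the set, on average the three forming and breaking bonds stand at 45% of their change in bond order. On the place of the saddle point along the path: the blind forecast that the transition state would be early does not hold: the saddle point is central.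

What does it cost to get there? The convention comes first: the level is ωB97M-V/def2-TZVP//B3LYP-D3(BJ)/def2-SVP in the gas phase and the energies are given in electronic energy, unless something else is named; a barrier is counted from the complex of the two partners. Pulling each molecule into the shape it has at the top carries its own price. The calculation puts it at 33.1 kcal/mol of electronic energy to distort partner A into its transition-state shape at B3LYP-D3(BJ)/def2-SVP in the gas phase. For the amine it finds 29.8 kcal/mol of electronic energy to distort partner B into its transition-state shape at B3LYP-D3(BJ)/def2-SVP in the gas phase. Set against these stands an electronic interaction energy of -30.4 kcal/mol between the two distorted partners at the transition state at B3LYP-D3(BJ)/def2-SVP in the gas phase. The calculation also gives a 32.4 kcal/mol barrier in electronic energy above the separated molecules at B3LYP-D3(BJ)/def2-SVP in the gas phase. For the whole step it finds a reaction energy in electronic energy between the minima at the two ends of the path at ωB97M-V/def2-TZVP//B3LYP-D3(BJ)/def2-SVP in the gas phase that comes to -11.4 kcal/mol. For the climb itself the calculation gives a 53.2 kcal/mol barrier in electronic energy above the complex of the two partners at ωB97M-V/def2-TZVP//B3LYP-D3(BJ)/def2-SVP in the gas phase. On the height of the barrier: the blind forecast of 8.0 kcal/mol for the barrier in electronic energy above the complex of the two partners at ωB97M-V/def2-TZVP//B3LYP-D3(BJ)/def2-SVP in the gas phase was 45.2 kcal/mol too low.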